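`C[Se@:8](=[O:4])[CH2:9]/[CH:7]=[CH:3]/c1ccc(C#N)cc1`

The bond C3-O4 has to be made and the bond C9-Se8 has to be broken in the step `C[Se@:8](=[O:4])[CH2:9]/[CH:7]=[CH:3]/c1ccc(C#N)cc1>>C[Se:8][O:4][C@H:3](c1ccc(C#N)cc1)[CH:7]=[CH2:9]`. The step drawn here, read from left to right, is a [2,3]-sigmatropic rearrangement of an allylic sulfoxide or selenoxide (the Mislow-Evans type). In the reactant, Se8 carries a methyl group, the doubly bonded oxygen O4 and the methylene carbon C9. C9 is joined to C7, C7 is double-bonded to C3, and C3 bears a benzene ring with a cyano group opposite the point of attachment. In the product, O4 stands as a bridge between Se8 and C3, the methyl group stays on Se8, and C9 has become a methylene end on C7. The ring and its cyano group are drawn alike on both sides. Se8 thus gives up its link to carbon and keeps its link to O4, while O4 gains a link to C3. The allylic chain of C9, C7 and C3 keeps its three carbons and changes the end at which it is attached: Se8 holds C9 in the reactant, and O4 holds C3 in the product. The drawing asks for changes inside this chain and at selenium as well: C7-C9 rises to a double bond, C3-C7 drops to a single bond and Se8-O4 drops to a single bond. The stereo mark stands on Se8 in the reactant and on C3 in the product. The reacting atoms O4, C3, C7, C9 and Se8 form a ring of five atoms at the transition state.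

For the energies that come, unless something else is named, an energy here is an electronic energy at B3LYP-D3(BJ)/def2-SVP in the gas phase and a barrier is counted from the minimum at the reactant end of the path. Likewise, the charges are IAO charges and the bond orders are of Wiberg's kind, in the IAO basis. Where on the path does the transition state lie? The transition state lies at 50% of the stretch of the path in which the bonds change. The bonds to look at there are C3-O4 and C9-Se8. Once 50% of the stretch of the path in which the bonds change lies behind, the electronic energy at B3LYP-D3(BJ)/def2-SVP in the gas phase has come to 8.2 kcal/mol above the minimum at the reactant end of the path; C3-O4 measures 2.10 Å (bond order 0.33), C9-Se8 measures 2.62 Å (0.34). How high is this saddle point? The calculation gives an 8.2 kcal/mol barrier in electronic energy above the minimum at the reactant end of the path at B3LYP-D3(BJ)/def2-SVP in the gas phase. Beside it stands a 16.2 kcal/mol barrier in electronic energy above the minimum at the reactant end of the path at ωB97M-V/def2-TZVP//B3LYP-D3(BJ)/def2-SVP in the gas phase. How far have the bond changes come at the transition state? Judged by how far the bond changes have come at the transition state, 44% on average (under 40% early, over 60% late), the transition state is central; the per cent of the stretch says where it lies on the way, which is another measure. Along the path the bonds change in one stage. The bonds to look at next are C3-O4 and C9-Se8. Once 100% of the stretch of the path in which the bonds change lies behind, the electronic energy at B3LYP-D3(BJ)/def2-SVP in the gas phase has come to 5.1 kcal/mol below the minimum at the reactant end of the path; C3-O4 measures 1.47 Å (bond order 0.89), C9-Se8 measures 3.12 Å (0.03). The path goes on beyond the point at 100% of that stretch: the energy there is still 8.6 kcal/mol above the minimum at the product end of the path. The step as a whole has a reaction energy of -13.7 kcal/mol in electronic energy between the minima at the two ends of the path at B3LYP-D3(BJ)/def2-SVP in the gas phase.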